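"If one dipole and one alkene meet, what can differ between the four paths open to them?"

All four paths begin from the same two molecules. The dipole is `C/[N+:2]([O-:8])=[CH:5]/C1CC1`: O8 and a methyl group sit on N2, and C5 carries the cyclopropyl ring. The alkene is `COC[CH:7]=[CH2:4]`: C7 carries the methoxymethyl group, and C4 is the methylene end.

Two bonds form on each path, and the product ring has five atoms. The first difference is which atoms pair up. One pairing joins C5 to C7 and O8 to C4, as drawn here: `C/[N+:2]([O-:8])=[CH:5]/C1CC1.COC[CH:7]=[CH2:4]>>COC[C@H:7]1[C@H:5](C2CC2)[N:2](C)[O:8][CH2:4]1`. The substituted carbon C7 ends up bonded to carbon, and this is the endo substituted carbon at carbon path. The other pairing joins C5 to C4 and O8 to C7: `C/[N+:2]([O-:8])=[CH:5]/C1CC1.COC[CH:7]=[CH2:4]>>COC[C@H:7]1[O:8][N:2](C)[C@H:5](C2CC2)[CH2:4]1`. Here C7 ends up bonded to oxygen, and this is the endo substituted carbon at oxygen path.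

The second difference is only in stereochemistry, endo or exo, and the bonds stay as they are. The exo substituted carbon at carbon path makes the bonds of the first pairing and ends in `COC[C@@H:7]1[CH2:4][O:8][N:2](C)[C@@H:5]1C1CC1`, while its endo counterpart ends in `COC[C@@H:7]1[CH2:4][O:8][N:2](C)[C@H:5]1C1CC1`. The exo substituted carbon at oxygen path makes the bonds of the second pairing and ends in `COC[C@@H:7]1[CH2:4][C@H:5](C2CC2)[N:2](C)[O:8]1`, and its endo counterpart ends in `COC[C@@H:7]1[CH2:4][C@@H:5](C2CC2)[N:2](C)[O:8]1`. On each path, C5-N2 drops to a single bond, and so does the bond between C7 and C4.

That leaves some open questions. How high is each barrier? Do the pairing and the endo or exo approach go with that height?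

For the numbers ahead, what follows is electronic energy at ωB97M-V/def2-TZVP on geometries from B3LYP-D3(BJ)/def2-SVP in the gas phase, with each barrier counted from the separated molecules, wherever nothing else is named. The charges are IAO charges and the bond orders are of Wiberg's kind, in the IAO basis, at B3LYP-D3(BJ)/def2-SVP.

Take the endo substituted carbon at carbon path, with C5-C7 and O8-C4 as its new bonds. How far have they come? The two forming bonds have made 41% of their change in bond order on average at the transition state of the endo substituted carbon at carbon path, alongside a synchronicity of 0.98 at the transition state of the endo substituted carbon at carbon path. This path has a barrier on the endo substituted carbon at carbon path of 13.4 kcal/mol in electronic energy above the separated molecules at ωB97M-V/def2-TZVP//B3LYP-D3(BJ)/def2-SVP in the gas phase.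

Now the endo substituted carbon at oxygen path, with C5-C4 and O8-C7 as its new bonds. Here the two forming bonds have made 39% of their change in bond order on average at the transition state of the endo substituted carbon at oxygen path, alongside a synchronicity of 0.92 at the transition state of the endo substituted carbon at oxygen path. The path shows a barrier on the endo substituted carbon at oxygen path of 12.7 kcal/mol in electronic energy above the separated molecules at ωB97M-V/def2-TZVP//B3LYP-D3(BJ)/def2-SVP in the gas phase.

The exo paths go the same way. For the one at carbon, the two forming bonds have made 40% of their change in bond order on average at the transition state of the exo substituted carbon at carbon path, alongside a synchronicity of 0.99 at the transition state of the exo substituted carbon at carbon path. Looking at its two new bonds, at the transition state of the exo substituted carbon at carbon path, C5-C7 and O8-C4 are about equally far along. This path has a barrier on the exo substituted carbon at carbon path of 15.4 kcal/mol in electronic energy above the separated molecules at ωB97M-V/def2-TZVP//B3LYP-D3(BJ)/def2-SVP in the gas phase.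

For the exo path at oxygen, the two forming bonds have made 39% of their change in bond order on average at the transition state of the exo substituted carbon at oxygen path, alongside a synchronicity of 0.93 at the transition state of the exo substituted carbon at oxygen path. The calculation assigns it a barrier on the exo substituted carbon at oxygen path of 12.2 kcal/mol in electronic energy above the separated molecules at ωB97M-V/def2-TZVP//B3LYP-D3(BJ)/def2-SVP in the gas phase.

Now set the two paths at oxygen side by side. The barrier in electronic energy above the separated molecules at ωB97M-V/def2-TZVP//B3LYP-D3(BJ)/def2-SVP in the gas phase of the endo substituted carbon at oxygen path and that of the exo substituted carbon at oxygen path lie 0.5 kcal/mol apart, which counts as about the same. The exo substituted carbon at oxygen path and the endo substituted carbon at oxygen path lie too close to name a winner.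

What about the other pairs? For the two exo paths, the barrier in electronic energy above the separated molecules at ωB97M-V/def2-TZVP//B3LYP-D3(BJ)/def2-SVP in the gas phase on the exo substituted carbon at oxygen path, 12.2 kcal/mol, is lower than that on the exo substituted carbon at carbon path, 15.4 kcal/mol. For the two endo paths, the barrier in electronic energy above the separated molecules at ωB97M-V/def2-TZVP//B3LYP-D3(BJ)/def2-SVP in the gas phase on the endo substituted carbon at oxygen path, 12.7 kcal/mol, and that on the endo substituted carbon at carbon path, 13.4 kcal/mol, are about the same. Over all four, the highest barrier in electronic energy above the separated molecules at ωB97M-V/def2-TZVP//B3LYP-D3(BJ)/def2-SVP in the gas phase in the series is 15.4 kcal/mol, on the exo substituted carbon at carbon path. The series spans a range of 3.2 kcal/mol between the lowest and the highest value of the barrier in electronic energy above the separated molecules at ωB97M-V/def2-TZVP//B3LYP-D3(BJ)/def2-SVP in the gas phase in the series.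

Where on its path does each transition state sit? The transition state of the endo substituted carbon at carbon path is central, and the transition state of the exo substituted carbon at carbon path is central. The transition state of the endo substituted carbon at oxygen path is early, and the transition state of the exo substituted carbon at oxygen path is early.

What charges do the two alkene carbons carry? The exo path at carbon has C7 with a charge of -0.20 e at the transition state of the exo substituted carbon at carbon path and C4 with a charge of -0.22 e. The exo path at oxygen has C4 with a charge of -0.33 e at the transition state of the exo substituted carbon at oxygen path and C7 with a charge of -0.09 e.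

Finally, we come to the products. In rising order of the reaction energy in electronic energy between the separate, relaxed molecules of the two sides at ωB97M-V/def2-TZVP//B3LYP-D3(BJ)/def2-SVP in the gas phase: the exo substituted carbon at oxygen path, -35.3 kcal/mol; the endo substituted carbon at oxygen path, -34.1 kcal/mol; the endo substituted carbon at carbon path, -32.8 kcal/mol, and the exo substituted carbon at carbon path, -32.8 kcal/mol, about the same.

Does the reaction energy go along with the barrier here?

Among the four paths, in every pair that differs in both, the lower barrier in electronic energy above the separated molecules at ωB97M-V/def2-TZVP//B3LYP-D3(BJ)/def2-SVP in the gas phase goes with the lower reaction energy between the separate, relaxed molecules of the two sides; in one further pair the barrier differs though the reaction energy does not.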